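What changes at the atoms of this step, and what margin should I keep on the barrier of a further step like it?

Look at which groups sit on the reacting atoms in `CC/[CH:9]=[N+:4](/C)[O-:7].COC[C:6]#[CH:5]>>CC[C@H:9]1[N:4](C)[O:7][CH:5]=[C:6]1COC`. The step drawn here, read from left to right, is a 1,3-dipolar cycloaddition of a nitrone to an alkyne.

Take the nitrone. C9 carries an ethyl group and one hydrogen, and a double bond joins it to N4. N4 carries a methyl group and a formal positive charge, and its neighbour O7 carries the formal negative charge. Now the alkyne. C5 is the end of the triple bond and carries one hydrogen. C6, the inner end, carries a methoxymethyl group, attached through its methylene carbon.

Two bonds form: C9-C6 joins the nitrone carbon to the inner alkyne carbon, and O7-C5 joins the nitrone oxygen to the alkyne carbon that bears the hydrogen. C9-N4 drops to a single bond, and C6-C5, a triple bond in the alkyne, stands as a double bond in the product. The product carries no formal charges, and its ring runs C9, N4, O7, C5, C6. C9 is drawn as a stereocentre there.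

The geometries are those optimised in the gas phase, and a solvent model enters by single-point energies on them; a barrier is counted from the separated molecules; the barriers told here are electronic energies, all at B3LYP-D3(BJ)/def2-SVP. From the gas phase to a conductor-like polarizable continuum model of toluene this step's barrier goes from 7.4 kcal/mol to 9.6 kcal/mol: a change of +2.2 kcal/mol. Looking at all 474 counted steps of this class, the median of the shifts is +2.1 kcal/mol, and +1.3 kcal/mol to +2.7 kcal/mol is the span of eight in ten; this step belongs to those counted and lies within that span. When a further step of the class is taken up, the barrier in the gas phase plus 2.1 kcal/mol serves as the estimate of the one in the conductor-like model of toluene; the margin on that is 0.8 kcal/mol, the span's greatest distance from the median; the margin is as wide as the shift scatters in the class and says nothing of a model's accuracy. Carried out on this step, the rule gives 7.4 kcal/mol plus 2.1 kcal/mol, that is 9.5 kcal/mol, and the calculation in the conductor-like model of toluene has 9.6 kcal/mol, a distance of 0.1 kcal/mol, inside the margin; had nothing been added, 2.2 kcal/mol would lie between the two.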